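`C[C:1](=[O:4])[O:3][CH2:5][C@@H:8](C)C=O`

The bonds at issue are H8-O4, H8-C8 and C5-O3, in this reaction: `C[C:1](=[O:4])[O:3][CH2:5][C@@H:8](C)C=O>>C[C:1]([OH:4])=[O:3].C[C:8](C=O)=[CH2:5]`. The step drawn here, read from left to right, is an ester pyrolysis (syn elimination of an acid from a carboxylic or carbonic ester). The reactant `C[C:1](=[O:4])[O:3][CH2:5][C@@H:8](C)C=O` is an acetate ester of a branched aldehyde. Its acetyl carbon C1 bears the carbonyl oxygen O4 and the ester oxygen O3, and O3 is tied to the methylene carbon C5. Bonded to C5 is C8, a stereocentre as drawn, which bears H8, a methyl group and the aldehyde group. H8 passes from C8 to O4: H8-O4 forms and H8-C8 breaks. C5-O3 breaks as well. C1-O4 drops to a single bond, and O3-C1 rises to a double bond. C8-C5 also rises to a double bond, adjacent to the aldehyde group. The products are acetic acid `C[C:1](=[O:3])[OH:4]`, whose hydroxyl oxygen is O4 and whose carbonyl oxygen is O3, and the unsaturated aldehyde `[CH2:5]=[C:8](C)C=O`, with C5 as its methylene end and no stereocentre.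

Only the level of the energy changes: the geometries are those of B3LYP-D3(BJ)/def2-SVP; the energies are electronic, in the gas phase; by reaction energy is meant the difference between the separate, relaxed molecules of the two sides. For this step the calculation gives a reaction energy of 13.0 kcal/mol at B3LYP-D3(BJ)/def2-SVP and of 7.7 kcal/mol at B3LYP-D3(BJ)/def2-TZVP: a shift of -5.3 kcal/mol. Among the 220 steps counted for this class, shifts run from -6.3 kcal/mol to -4.7 kcal/mol in eight cases of ten, with a median of -5.3 kcal/mol; among those counted, this step lies inside that span. Given a further step of the class, the reaction energy at B3LYP-D3(BJ)/def2-TZVP is estimated as the one at B3LYP-D3(BJ)/def2-SVP less 5.3 kcal/mol; the margin is 1.0 kcal/mol, as far as that span reaches from the median; what the margin covers is the shift's spread among the counted steps, not the error of either level. Worked on this step, 13.0 kcal/mol less 5.3 kcal/mol makes 7.7 kcal/mol: the value at B3LYP-D3(BJ)/def2-TZVP, to the tenth.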